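The drawing places a fluorine atom and a ketone carbonyl group on one alkene carbon and a methyl group on the nitrile oxide carbon: `C[C:9]#[N+:2][O-:7].O=C1CCC[CH:1]=[C:4]1F>>C[C:9]1=[N:2][O:7][C@@H:1]2CCCC(=O)[C@:4]12F`. The step drawn here, read from left to right, is a 1,3-dipolar cycloaddition of a nitrile oxide to an alkene. The nitrile oxide `C[C:9]#[N+:2][O-:7]` is a three-atom chain: C9 bears the methyl group and is triply bonded to N2, which carries a formal positive charge, and N2 is bonded to O7, which carries a formal negative charge. The alkene `O=C1CCC[CH:1]=[C:4]1F` is a six-membered cyclic ketone with its ring double bond between C1 and C4. C4 carries the fluorine and is bonded directly to the carbonyl carbon, whereas C1 carries one hydrogen and is bonded to a ring methylene group. Two bonds form: C9-C4 links the nitrile oxide carbon to the fluorinated carbon, and O7-C1 links the oxygen to the hydrogen-bearing carbon. C4-C1 drops to a single bond, and C9-N2 drops to a double bond. The product `C[C:9]1=[N:2][O:7][C@@H:1]2CCCC(=O)[C@:4]12F` has no formal charges; its new five-membered ring contains C9, N2, O7, C1 and C4 and shares the C1-C4 bond with the six-membered ketone ring. No structure was relaxed in a solvent model: each such model acts on the gas-phase geometries as they are; barriers are heights above the separated molecules; every barrier here is an electronic energy at B3LYP-D3(BJ)/def2-SVP. This step's barrier stands at 7.0 kcal/mol in the gas phase and at 8.8 kcal/mol in a conductor-like polarizable continuum model of toluene: a change of +1.8 kcal/mol. Looking at all 1,540 counted steps of this class, the barrier shifts by a median of +0.9 kcal/mol, in eight of ten steps by +0.5 kcal/mol to +1.5 kcal/mol; this step belongs to those counted and lies above that span. If a further step of this class is in question, the estimate of the barrier in the conductor-like model of toluene is the value in the gas phase plus 0.9 kcal/mol, in most cases within 0.6 kcal/mol, the span's greatest distance from the median; the margin takes up the spread of the shift: how near a continuum model comes to a real solvent is another matter; with 0.6 kcal/mol of margin on 0.9 kcal/mol, eight cases of ten share the sign of the shift, while its size runs from +0.5 kcal/mol to +1.5 kcal/mol. Carried out on this step, the rule gives 7.0 kcal/mol plus 0.9 kcal/mol, that is 7.9 kcal/mol; the calculation in the conductor-like model of toluene gives 8.8 kcal/mol; the two lie 0.9 kcal/mol apart, outside the margin; had nothing been added, 1.8 kcal/mol would lie between the two.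

How often such an estimate holds was counted on some computed cases of the class; for further cases it may hold less often.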